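Which atoms of this azide and this three-membered ring alkene join, and where does the step stand in its class?

In the reaction as drawn, `Clc1ccc([N:3]=[N+:5]=[N-:4])cc1.C[C:9]1=[CH:2]C1>>C[C@:9]12C[C@H:2]1[N:3](c1ccc(Cl)cc1)[N:5]=[N:4]2`, N3 carries a phenyl ring with a chlorine para to the azide, C9 carries a methyl group, and C2 carries one hydrogen. The step drawn here, read from left to right, is a 1,3-dipolar cycloaddition of an azide to an alkene.

The left side holds two molecules. The azide `[N-:4]=[N+:5]=[N:3]c1ccc(Cl)cc1` has a chain of three nitrogens, N3, N5 and N4, with the formal positive charge on N5 and the formal negative charge on N4. The alkene `C[C:9]1=[CH:2]C1` is a cyclopropene: C2 and C9 share the ring double bond, and an unlabelled methylene carbon is the third ring member. The right side holds one molecule, `C[C@:9]12C[C@H:2]1[N:3](c1ccc(Cl)cc1)[N:5]=[N:4]2`, which carries no formal charges. Two bonds form, N3-C2 and N4-C9, and no bond breaks. N3-N5 drops to a single bond, and C2-C9 drops to a single bond. The new ring has five atoms, C2, N3, N5, N4 and C9, and it shares C2-C9 with the three-membered ring. In the product, C9 bears the methyl group, the methylene carbon, C2 and N4, and it has no hydrogen. N3 bears the aryl group, C2 and N5.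

Each reaction energy is taken between the separate, relaxed molecules of the two sides; electronic energies in the gas phase are used throughout; one set of geometries, optimised at B3LYP-D3(BJ)/def2-SVP, serves both levels. For this step the calculation gives a reaction energy of -46.1 kcal/mol at B3LYP/def2-SVP and of -52.7 kcal/mol at B3LYP-D3(BJ)/def2-SVP: the reaction energy shifts by -6.6 kcal/mol. Among the 636 steps counted for this class, shifts run from -9.2 kcal/mol to -6.0 kcal/mol in eight cases of ten, with a median of -7.5 kcal/mol; among those counted, this step lies inside that span. As to a further step of the class, the estimate of the reaction energy at B3LYP-D3(BJ)/def2-SVP is the value at B3LYP/def2-SVP less 7.5 kcal/mol, allowing 1.7 kcal/mol (how far the span above reaches from its median); such a margin covers the move from one level to the other and says nothing of the error left at the second. For this step the rule yields -46.1 kcal/mol less 7.5 kcal/mol, that is -53.6 kcal/mol; the calculation at B3LYP-D3(BJ)/def2-SVP has -52.7 kcal/mol; 0.9 kcal/mol apart, inside the margin.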